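`C1CO[B:7]([CH2:3][CH:8]=[CH2:2])O1.FC[CH:4]=[O:9]`

The boron atom B7 of `[CH2:2]=[CH:8][CH2:3][B:7]1OCCO1` carries two ring oxygen atoms and an allyl group, attached through the methylene carbon C3. From C3 the chain runs to C8, and C8 is joined by a double bond to the terminal methylene carbon C2. In `[O:9]=[CH:4]CF` the carbonyl carbon C4 bears a hydrogen atom, the oxygen atom O9 and a fluoromethyl group. The fluorine atom stands on the carbon next to C4.

The step drawn here, read from left to right, is an allylboration of an aldehyde.

Comparing the drawn product `[CH2:3]=[CH:8][CH2:2][C@H:4](CF)[O:9][B:7]1OCCO1` with the two reactants fixes the bond changes. The C2-C4 bond forms, the B7-O9 bond forms and the C3-B7 bond breaks. The C3-C8 bond rises to a double bond, the C2-C8 bond drops to a single bond, and the C4-O9 bond drops to a single bond. Boron thus ends up on O9, and the allyl group ends up on C4 through its other terminus, C2. At the transition state the atoms B7, O9, C4, C2, C8 and C3 make up a ring of six atoms, and this ring is a chair.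

From the structures, two influences on the barrier would be expected to compete. The forecaster reasoned that donation from the two ring oxygens would make B7 a gentler Lewis acid and keep the barrier from being very low. It reasoned that the fluoromethyl group would withdraw electron density from the carbonyl, that C4 would become more electrophilic, and that forming the C2-C4 bond would become easier. The forecaster judged these two influences and arrived at one figure for the barrier above the complex of the two partners. For the sequence, the forecaster expected the dative contact between O9 and the empty orbital of B7 to develop first; that contact should polarise the carbonyl, and the C2-C4 bond should form only then. The forecaster expected a single continuous process, with a central transition state midway between the complex and the product.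

The calculation now takes over from the structures. For the path, the level is B3LYP-D3(BJ)/def2-SVP in the gas phase and the energies are given in electronic energy, unless something else is named; a barrier is counted from the complex of the two partners. Bond orders are Wiberg bond orders in the IAO basis.

Three pairs of atoms are the ones to watch on the way up: C2 and C4, B7 and O9, C3 and B7. Where do these pairs stand on the climb?

At 24% of the stretch of the path in which the bonds change the electronic energy at B3LYP-D3(BJ)/def2-SVP in the gas phase is 6.5 kcal/mol above the complex of the two partners, with C2-C4 at 2.72 Å (bond order 0.08), B7-O9 at 1.87 Å (0.36), C3-B7 at 1.61 Å (0.88).

The next place to inspect is the top of the climb, and the first question there is where it lies on the path. The transition state lies at 45% of the stretch of the path in which the bonds change. For the character of this point, the blind forecast that the transition state would be central does not hold: judged by how far the bond changes have come, the transition state is early. How do the bonds stand against one another there? B7-O9 is further along than C2-C4 at the transition state, and B7-O9 is further along than C3-B7 at the transition state.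

How high is the top? The calculation arrives at a barrier in electronic energy above the complex of the two partners at B3LYP-D3(BJ)/def2-SVP in the gas phase that comes to 8.0 kcal/mol. Set beside it is a barrier in electronic energy above the complex of the two partners at ωB97M-V/def2-TZVP//B3LYP-D3(BJ)/def2-SVP in the gas phase that comes to 10.5 kcal/mol. On the height, the blind forecast of 17.0 kcal/mol for the barrier in electronic energy above the complex of the two partners at B3LYP-D3(BJ)/def2-SVP in the gas phase was 9.0 kcal/mol too high.

Do the bonds change together, or one after the other? Along the path C3-B7 lags behind B7-O9. In detail, B7-O9 reaches half of its change at 41% of the stretch of the path in which the bonds change, and C3-B7 reaches half of its change at 65% of that stretch. The blind forecast that B7-O9 would change before C2-C4 along the path has the numbers leaning in its favour: they put B7-O9 ahead, though not by enough on every measure for a firm call. As for the course of the path as a whole, the forecast that the path would run in one stage holds: the path has a single stage.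

Beyond the transition state, the same three pairs of atoms are the ones to read again.

At 76% of the stretch of the path in which the bonds change the electronic energy at B3LYP-D3(BJ)/def2-SVP in the gas phase is 9.8 kcal/mol below the complex of the two partners, with C2-C4 at 1.67 Å (bond order 0.86), B7-O9 at 1.42 Å (0.95), C3-B7 at 1.98 Å (0.32). At 76% of that stretch the path is not yet at its end: the energy there lies 27.8 kcal/mol above the minimum at the product end of the path. For the whole step the calculation gives a -37.6 kcal/mol reaction energy in electronic energy between the minima at the two ends of the path at B3LYP-D3(BJ)/def2-SVP in the gas phase.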